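`COc1cccc[c:5]1-[c:4]1[n:2][o:8][c:1](=O)[o:9]1`

Start with the bonds that have to be made and broken, and read them off the labels on C5, C4, N2, O8, C1 and O9: `COc1cccc[c:5]1-[c:4]1[n:2][o:8][c:1](=O)[o:9]1>>COc1cccc[c:5]1[N:2]=[C:4]=[O:9].O=[C:1]=[O:8]`. The step drawn here, read from left to right, is a loss of carbon dioxide from a dioxazolone to an isocyanate (the Lossen type).

What is the reactant? Walk round its heterocycle and you meet five atoms: C4, N2, O8, C1 and O9. C4 is the ring carbon that bears the aryl group through C5, and it is joined to N2 on one side and to O9 on the other. N2 is bonded to O8 in the ring. C1 stands between O8 and O9 and bears a carbonyl oxygen outside the ring. And the aryl group? It is a benzene ring attached through C5, with a methoxy group on the ring carbon next to C5. No bond of that methoxy group is among those that change.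

Now the changes. Which bond forms? There is one: C5-N2, a new bond from the aryl carbon to nitrogen. Three bonds break: C5-C4, N2-O8 and C1-O9. Two more change their order: C4-O9 rises to a double bond, and O8-C1 rises to a double bond.

What is new in the products? N2 now bears the aryl group, and C4 stands between N2 and O9 with a double bond to each. C1 leaves as carbon dioxide, double-bonded to O8 and to its old carbonyl oxygen.

Gas phase, electronic energies, barriers from the reactant at its lowest located minimum; the geometries come from B3LYP-D3(BJ)/def2-SVP. This step's barrier reads 39.2 kcal/mol at B3LYP-D3(BJ)/def2-SVP and 42.3 kcal/mol at ωB97M-V/def2-TZVP, a move by +3.1 kcal/mol. For that change the class's median is +3.4 kcal/mol over 132 steps computed alike; eight of ten lie between +2.7 kcal/mol and +4.7 kcal/mol; this step lies inside that span. What to allow for on a next step of this class computed alike: 1.3 kcal/mol around the barrier at B3LYP-D3(BJ)/def2-SVP with the class's median added, as in eight of ten or more of these steps. This step's own sum, 42.6 kcal/mol, misses its barrier at ωB97M-V/def2-TZVP by 0.3 kcal/mol: within the allowance.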